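`N#Cc1ccc(-c2cccc(-[c:2]3[n:8][s:3][c:1](=O)[o:4]3)c2)cc1`

Two linked benzene rings sit on C2 in this reaction: `N#Cc1ccc(-c2cccc(-[c:2]3[n:8][s:3][c:1](=O)[o:4]3)c2)cc1>>N#Cc1ccc(-c2cccc([C:2]#[N+:8][S-:3])c2)cc1.O=[C:1]=[O:4]`. As drawn, from left to right, this step is a loss of carbon dioxide from a 1,3,4-oxathiazol-2-one to a nitrile sulfide.

The reactant holds three rings: two benzene rings and one five-membered heterocycle. The benzene ring bonded to the heterocycle carries the second benzene ring at its meta position, and that second ring carries a cyano group para to the link between them. The cyano group is drawn the same on both sides of the arrow and has no part in the bond changes. One molecule goes in and two come out, with nothing added from outside.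

Going round the heterocycle, C2 is joined to N8 by a double bond and to O4 by a single bond, and its third substituent is the aryl group. N8 is bonded to S3, and S3 is bonded to C1. C1 is a carbonyl carbon: it bears an oxygen outside the ring through a double bond and has single bonds to S3 and O4. None of the five ring atoms bears a hydrogen.

Two bonds break: C2-O4 and S3-C1. The ring is thereby cut into two fragments, one holding C1, O4 and the carbonyl oxygen, the other holding C2, N8 and S3. C1-O4 rises to a double bond, and C1 now bears two doubly bonded oxygens as carbon dioxide. In the other product, C2 keeps its aryl group and is joined to N8 by a triple bond. N8 carries a formal positive charge, and S3, bonded to N8 alone, carries a formal negative charge.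

Both barriers are electronic energies in the gas phase, counted from the reactant at its lowest located minimum, on geometries from B3LYP-D3(BJ)/def2-SVP. 34.2 kcal/mol at B3LYP-D3(BJ)/def2-SVP, 41.8 kcal/mol at ωB97M-V/def2-TZVP: this step's barrier moves by +7.6 kcal/mol between the two. Among the 97 steps of its class computed alike the median move is +7.5 kcal/mol; between +6.5 kcal/mol and +8.0 kcal/mol lie eight of ten: this step lies inside that span. A next step of this class computed alike: its barrier at B3LYP-D3(BJ)/def2-SVP plus the class's median, give or take 1.0 kcal/mol, is what to expect at ωB97M-V/def2-TZVP: it held in eight of ten or more of these steps. On this step itself 34.2 kcal/mol with the median added gives 41.7 kcal/mol, 0.1 kcal/mol from the 41.8 kcal/mol at ωB97M-V/def2-TZVP: within that allowance.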